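What happens to the barrier when the methoxymethyl group of `COCC#CCOSC(C)(C)C` is replaced by a trifluoromethyl group?

Let's begin with the drawings, taking the methoxymethyl member first: `COC[C:9]#[C:3][CH2:8][O:7][S:4]C(C)(C)C>>COC[C:9](=[C:3]=[CH2:8])[S@@:4](C(C)(C)C)=[O:7]`. The trifluoromethyl member is drawn the same way: `CC(C)(C)[S:4][O:7][CH2:8][C:3]#[C:9]C(F)(F)F>>CC(C)(C)[S@@:4](=[O:7])[C:9](C(F)(F)F)=[C:3]=[CH2:8]`. Both reactants have a tert-butyl group on S4, and S4 is bonded to O7. O7 sits on the methylene carbon C8, which is joined to the alkyne carbon C3, and C3 is triply bonded to C9. The group that varies stands on C9, an atom that gains a bond: C9-S4 forms while C8-O7 breaks. The reacting atoms form a ring of five atoms at the transition state.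

The forecaster reasoned that the trifluoromethyl group would pull electrons from C9 and leave that carbon readier to take up the sulfur lone pair. It thought the methoxymethyl group would be too weak a neighbour to do the same. The forecaster expected the trifluoromethyl member to have the lower barrier, and it guessed at a gap between the two.

The setting, unless another is named: electronic energy, ωB97M-V/def2-TZVP//B3LYP-D3(BJ)/def2-SVP, the gas phase, with a barrier measured from the reactant at its lowest located minimum. On the two barriers, the blind forecast that the trifluoromethyl member would have the lower barrier holds: the barrier in electronic energy above the reactant at its lowest located minimum at ωB97M-V/def2-TZVP//B3LYP-D3(BJ)/def2-SVP in the gas phase for the trifluoromethyl member, 13.3 kcal/mol, is lower than that for the methoxymethyl member, 18.8 kcal/mol. The blind forecast of 2.5 kcal/mol for the gap by which the trifluoromethyl member would lie below the other, both barriers taken in electronic energy above the reactant at its lowest located minimum at ωB97M-V/def2-TZVP//B3LYP-D3(BJ)/def2-SVP in the gas phase, came out 3.0 kcal/mol too small. Seen from one member to the other, the barrier in electronic energy above the reactant at its lowest located minimum at ωB97M-V/def2-TZVP//B3LYP-D3(BJ)/def2-SVP in the gas phase of the methoxymethyl member lies 5.5 kcal/mol above that of the trifluoromethyl member.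

Next come the transition states, one bond at a time. For how far a bond has come, the bond orders are of Wiberg's kind, in the IAO basis, at B3LYP-D3(BJ)/def2-SVP. The group stands on C9. The bond to ask about next is C9-S4, which closes onto that very carbon. C9-S4 at the transition state of the methoxymethyl member, 2.23 Å, is longer than that bond at the transition state of the trifluoromethyl member, 1.99 Å. In bond order, the share of its change in bond order that C9-S4 has made at the transition state of the trifluoromethyl member, 83%, is larger than that at the transition state of the methoxymethyl member, 56%.

Now take the other end of the ring, where C8-O7 breaks. C8-O7 at the transition state of the methoxymethyl member, 1.85 Å, is longer than that bond at the transition state of the trifluoromethyl member, 1.74 Å. By the same measure, the share of its change in bond order that C8-O7 has made at the transition state of the trifluoromethyl member, 41%, is smaller than that at the transition state of the methoxymethyl member, 47%. Then compare the two bonds inside one member. At the transition state of the trifluoromethyl member, C8-O7 is less advanced than C9-S4. For the place of each saddle point on the path, the transition state of the trifluoromethyl member is late, and the transition state of the methoxymethyl member is central.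

Each step ends at an allene spanning C8, C3 and C9, with S4 now bonded to C9 and O7 doubly bonded to S4. Comparing those ends, the reaction energy in electronic energy between the reactant and the product, each at its lowest located minimum at ωB97M-V/def2-TZVP//B3LYP-D3(BJ)/def2-SVP in the gas phase for the methoxymethyl member, -5.1 kcal/mol, is higher than that for the trifluoromethyl member, -6.6 kcal/mol.

Does the barrier go along with the C8-O7 distance at the transition state?

In this pair the lower barrier in electronic energy above the reactant at its lowest located minimum at ωB97M-V/def2-TZVP//B3LYP-D3(BJ)/def2-SVP in the gas phase goes with the shorter C8-O7 distance at the transition state.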